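The reactant end of the path holds a sulfine and an alkene, and the step that starts there is `CC(C)/[CH:9]=[S+:6]/[O-:8].C/[CH:4]=[CH:5]\CC#N>>CC(C)[C@@H:9]1[S:6][O:8][C@H:4](C)[C@@H:5]1CC#N`. The step drawn here, read from left to right, is a 1,3-dipolar cycloaddition of a sulfine (a thiocarbonyl oxide) to an alkene. This sulfine has two forms, and this step starts from the one with the larger group on carbon across from the oxygen; its barrier and reaction energy count from that form alone.

Take the sulfine. C9 carries the isopropyl group and one hydrogen, and a double bond joins it to S6. S6 is drawn with a plus sign. O8, joined to S6 by a single bond, is drawn with a minus sign. The three atoms C9, S6 and O8 make up the dipole. In the alkene, a double bond joins C4 and C5. C4 carries a methyl group and one hydrogen, and C5 carries a cyanomethyl group and one hydrogen. The cyano group stands at the end of that side chain and appears unchanged in the product, as does the isopropyl group.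

The drawn product tells which bonds must change. Two bonds form, C9-C5 and O8-C4. C9-S6 drops to a single bond, and C5-C4 drops to a single bond. The product holds a ring of five atoms, in which sulfur and oxygen stand side by side, and both signs are gone. C9, C4 and C5 each carry a drawn configuration. The transition state has the endo shape, with the methyl group as the reference.

Energies and bond orders need their terms. Unless something else is named, barriers are counted from the complex of the two partners and given in electronic energy, in the gas phase, at B3LYP-D3(BJ)/def2-SVP. By bond order is meant the Wiberg bond order in the IAO basis, by charge the IAO charge.

How far apart do the atoms of the two new bonds stand near the start of the stretch in which the bonds change? 2% of the way along the stretch of the path in which the bonds change, the electronic energy at B3LYP-D3(BJ)/def2-SVP in the gas phase lies 9.4 kcal/mol above the complex of the two partners; C9-C5 measures 2.72 Å (bond order 0.06), O8-C4 measures 2.62 Å (0.05).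

Where does the transition state lie? The transition state is reached at 47% of the stretch of the path in which the bonds change.

How high does it stand? The calculation gives a 17.9 kcal/mol barrier at B3LYP-D3(BJ)/def2-SVP in the gas phase, in electronic energy, above the complex of the two partners, and beside it stands a 25.3 kcal/mol barrier at ωB97M-V/def2-TZVP//B3LYP-D3(BJ)/def2-SVP in the gas phase, in electronic energy, above the complex of the two partners.

How far have the two forming bonds come at that point? Early or late is judged here by the bond orders: on average the two forming bonds have come 35% of their way at the transition state (early under 40%, late over 60%), which makes it early; the place on the way, in per cent of the stretch, is a second measure. The path has a single stage.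

The atoms to watch are again C9 and C5, and O8 and C4, now on the product side of the transition state. 74% of the way along the stretch of the path in which the bonds change, the electronic energy at B3LYP-D3(BJ)/def2-SVP in the gas phase lies 6.2 kcal/mol above the complex of the two partners; C9-C5 measures 1.93 Å (bond order 0.77), O8-C4 measures 1.87 Å (0.66). From the point at 74% of that stretch the energy has 37.9 kcal/mol yet to fall to the minimum at the product end of the path. The step has a reaction energy of -31.7 kcal/mol at B3LYP-D3(BJ)/def2-SVP in the gas phase, in electronic energy, between the minima at the two ends of the path. Oxidised sulfur needs a larger basis than def2-SVP. B3LYP-D3(BJ)/def2-SVP puts this step's reaction energy too low: on the same geometries ωB97M-V/def2-TZVP gives -26.5 kcal/mol.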